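In `C[c:6]1o[cH:8][c:5](O)[c:9]1C>>C[C@:6]12O[C@H:8]1[C:5](O)=[C:9]2C`, a methyl group sits on C6, a hydrogen on C8, a hydroxyl group on C5 and a second methyl group on C9.

The steps of one class all share one pattern of changing bonds between the same elements; in this step a carbon-carbon bond forms, an aromatic carbon-carbon bond becomes a double bond, two aromatic carbon-carbon bonds become single bonds and two aromatic carbon-oxygen bonds become single bonds; the members are steps that start from one molecule, taken from a public data set and computed anew. In the steps of one class the same bonds change and the same ones share an atom; the members have at most 10 non-hydrogen atoms.

What is the starting molecule? It is a furan with three substituents, a five-membered ring of four carbon atoms and one oxygen atom. C6 and C8 are the two ring carbons bonded to the oxygen. C5 and C9 complete the ring on the far side, with C5 bonded to C8 and C9 bonded to C6.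

Which bonds change between these atoms? C6 and C8 have no bond between them in the furan, and C6-C8 forms as a new bond across the ring. C5-C8 drops to a single bond. C6-C9 also drops to a single bond. C5-C9 rises to a double bond.

What is new in the product? The new bond C6-C8 is shared by two new rings, one three-membered with the oxygen atom and one four-membered with four carbon atoms. C6 now bears four single bonds, to its methyl group, the oxygen, C8 and C9. C8 bears four single bonds, to its hydrogen, the oxygen, C6 and C5. The double bond of the four-membered ring joins C5, which bears the hydroxyl group, to C9, which bears a methyl group.

Measured from the minimum at the reactant end of the path, the two barriers share one level, B3LYP-D3(BJ)/def2-SVP, which also gave geometries and harmonic frequencies; the gas counts as ideal, 1 atm, 298.15 K; in this class one molecule passes through the saddle point. From electronic to Gibbs free energy a barrier adds three changes: zero-point energy, thermal enthalpy, and entropy times minus the temperature. This step's barrier goes from 97.6 kcal/mol in electronic energy to 94.9 kcal/mol in free energy: by -2.7 kcal/mol. Counted over 57 of the class's steps, the correction has a median of -2.7 kcal/mol; the middle four fifths reach from -3.5 kcal/mol to -1.8 kcal/mol; the step told here lies inside that range. The rule to carry over: electronic barrier less 2.7 kcal/mol gives the barrier in free energy, within 0.9 kcal/mol for at least four in five counted steps. Checked on this step itself: 94.9 kcal/mol from the rule, 94.9 kcal/mol from the calculation, a distance of 0.0 kcal/mol, inside the margin.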